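`CC(=O)/[CH:2]=[N+:7](/C)[O-:3].N#CC[CH:4]=[CH2:6]>>CC(=O)[C@@H:2]1[N:7](C)[O:3][C@@H:4](CC#N)[CH2:6]1`

`CC(=O)/[CH:2]=[N+:7](/C)[O-:3].FC(F)(F)C(F)(F)[CH:4]=[CH2:6]>>CC(=O)[C@H:2]1[N:7](C)[O:3][C@H:4](C(F)(F)C(F)(F)F)[CH2:6]1`

One class holds both reactions shown: taken from left to right as drawn, either one is a 1,3-dipolar cycloaddition of a nitrone to an alkene.

Both the cyanomethyl member and the pentafluoroethyl member have the same nitrone on the left-hand side, `CC(=O)/[CH:2]=[N+:7](/C)[O-:3]`: C2 bears an acetyl group and one hydrogen and is double-bonded to N7, and N7, with a positive formal charge, bears a methyl group and O3, which has a negative formal charge. Beside the nitrone stands a terminal alkene, with C6 as its methylene end and C4 as the carbon that bears the substituent: `N#CC[CH:4]=[CH2:6]` in the cyanomethyl member, `FC(F)(F)C(F)(F)[CH:4]=[CH2:6]` in the pentafluoroethyl member. The right-hand side of each reaction is one molecule, `CC(=O)[C@@H:2]1[N:7](C)[O:3][C@@H:4](CC#N)[CH2:6]1` for the cyanomethyl member and `CC(=O)[C@H:2]1[N:7](C)[O:3][C@H:4](C(F)(F)C(F)(F)F)[CH2:6]1` for the pentafluoroethyl member. Its ring has five atoms: C2, N7, O3, C4 and C6. Two bonds are new in both members: C2-C6 forms between the nitrone carbon and the methylene end, and O3-C4 forms between the nitrone oxygen and the substituted alkene carbon. C2-N7 drops to a single bond, C4-C6 drops to a single bond, and the formal charges on N7 and O3 are gone. The one changed group is the substituent: in the cyanomethyl member a methylene carbon bearing a cyano group, in the pentafluoroethyl member a carbon with two fluorines bearing a trifluoromethyl group. On both sides of each reaction it is attached directly to C4, an atom whose bonds change.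

What is compared throughout is the electronic reaction energy in the gas phase; a difference of 1.0 kcal/mol or less is too close to call; above that, the lower reaction energy is the more negative or less positive one; the structures of reactants and products were optimised once, at B3LYP-D3(BJ)/def2-SVP, and both levels use them; either member's reaction energy is a difference between the separate, relaxed molecules of the two sides: right-hand side less left-hand side.

At B3LYP-D3(BJ)/def2-SVP the reaction energy of the cyanomethyl member is -30.3 kcal/mol and that of the pentafluoroethyl member -30.4 kcal/mol; neither is named as the lower, since 0.1 kcal/mol is too close to call.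

At ωB97M-V/def2-TZVP the cyanomethyl member shows a reaction energy of -35.7 kcal/mol, the pentafluoroethyl member one of -34.4 kcal/mol; the cyanomethyl member's reaction energy is the lower of the two, by 1.3 kcal/mol.

Run the pentafluoroethyl member's reaction forwards and the cyanomethyl member's backwards, on paper: the energy of that exchange is the pentafluoroethyl member's reaction energy less the cyanomethyl member's.

On going from B3LYP-D3(BJ)/def2-SVP to ωB97M-V/def2-TZVP the reaction energy of the cyanomethyl member shifts by -5.4 kcal/mol, the one of the pentafluoroethyl member by -4.0 kcal/mol; the difference reads -0.1 kcal/mol at B3LYP-D3(BJ)/def2-SVP and +1.3 kcal/mol at ωB97M-V/def2-TZVP and so changes by 1.4 kcal/mol.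

For 534 counted pairs from 643 reactions of the class, signs aside, the median is 3.7 kcal/mol for a reaction energy's shift and 0.8 kcal/mol for a difference's change, and 1.6 kcal/mol bounds the change in eight pairs out of ten; a lower member is named at B3LYP-D3(BJ)/def2-SVP in 385 pairs; at ωB97M-V/def2-TZVP that member stays lower in 341, gives way in 1, and the call is too close in 43; this pair is one of the pairs counted for the class.

If a further pair from the class is to be judged, take the difference as it stands at B3LYP-D3(BJ)/def2-SVP and use that value at ωB97M-V/def2-TZVP: eight pairs out of ten stay within 1.6 kcal/mol; of the 385 ranked pairs the ranking survives in 341; single reaction energies are shifted at least twice as much, 3.7 kcal/mol against 0.8 kcal/mol in the median; the 1.6 kcal/mol reflects how the differences scatter, not how accurate either level is.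

For this pair the rule is off by 1.4 kcal/mol, a miss within the 1.6 kcal/mol that covers eight pairs in ten; the call is too close at B3LYP-D3(BJ)/def2-SVP; at ωB97M-V/def2-TZVP the lower reaction energy belongs to the cyanomethyl member.

How often such an estimate holds was counted on some computed cases of the class; for further cases it may hold less often.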